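We put the whole step on the board first: `C=C[C@H]1C[C:3](=[O:2])c2ccccc2S1.[RuH2:5]<-1<-2(<-[P](C)(C)CC[NH:4]1CC[P]2(C)C)<-[C-]#[O+]>>C=C[C@H]1C[C@@H:3]([O-:2])c2ccccc2S1.[RuH+:5]<-1<-2(<-[P](C)(C)CC[NH:4]1CC[P]2(C)C)<-[C-]#[O+]`. In the drawing C3-H5 forms while Ru5-H5 breaks. What happens here is the shift of a hydride from a pincer complex of ruthenium to a carbonyl group, as far as the ion pair. The two molecules make up a single complex at the start. The structures and energies rest on OrbMol v2, which is a neural network potential. The ligands of Ru5 at the start include carbon monoxide and an amine pincer with two dimethylphosphino arms. We also read a second hydride on Ru5 beside H5, and N4 of the pincer carries H4. This is a single step of the cycle, from a complex treated as already formed. The ketone at C3 sits on a benzene ring, which is fused to a sulfur ring bearing a vinyl group.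

The forecaster saw the structures, the type of step, the method and a remark on the start, but no number. It judged that H5 most likely lay across the metal from the other hydride, and that these strong donors weakened each other, leaving Ru5-H5 long and very hydridic. It reasoned that the electron-rich phosphine arms added to this push, while the carbon monoxide only partly offset it, and that the remaining hydride and the pincer stabilised the vacated site on the cation. The forecaster took the ketone for a fair acceptor, although its aryl ring and the ring sulfur cost it some electrophilicity. It expected H4 to hydrogen-bond to O2 throughout, and it saw this as the main factor making charge separation affordable. It reasoned that the barrier stayed low, since the transfer needed little reorganisation beyond lost conjugation and charge separation, and that the attraction at the start was already counted in the reference. It judged the ion pair modestly uphill, with Coulomb attraction and the strong hydrogen bond to O2 largely repaying the separation. The forecaster expected a somewhat late saddle, yet it reasoned that the weak Ru5-H5 bond stretched easily, with the new bond to C3 still far from finished.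

Now we turn to the calculation. OrbMol v2 approximates ωB97M-V/def2-TZVPD, and a small network taught at that level on similar steps corrected the electronic energies. Zero-point energy is not part of the electronic energies, while a hydrogen moves in this step. Energies are gas-phase electronic energy, counted from the first minimum. The board now carries a 5.1 kcal/mol barrier. One conformer and arrangement of the partners was followed, and a lower one is not ruled out. The guess for the barrier, 9.0 kcal/mol, ended up 3.9 kcal/mol too high. The step ends 2.0 kcal/mol above its start, which leaves 3.1 kcal/mol for the reverse step. The guess of 4.0 kcal/mol for the end minus the start came out 2.0 kcal/mol too high.

We sketch the geometry next. C3-H5 is 1.64 Å at the saddle point, and at the saddle point Ru5-H5 reads 1.75 Å. The guess of 1.62 Å for C3-H5 at the transition state turned out 0.02 Å too short, and the guess of 1.83 Å for Ru5-H5 at the saddle point came out 0.08 Å too long. O2···H4 comes to 1.87 Å at the saddle point, and N4-H4 is 1.03 Å at the saddle. O2-C3 stands at 1.25 Å at the saddle point, and at the saddle point Ru5-N4 reads 2.19 Å. At the transition state the angle Ru5-H5-C3 comes to 143°, and the angle N4-H4-O2 is 156° in the transition state.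

We finish on the ion pair. The drawing leaves it out, but at the end H5 is still held by Ru5 as well. At the end H4 is still on N4 and holds O2, and the two ions lie together as a pair. No bond lengths are given for the start and the end, as too few were checked.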